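In `CC[C@H:8]1[O:7][C:1](=O)[C:5]1(C)C>>CC[CH:8]=[O:7].C[C:5](C)=[C:1]=O`, an ethyl group and a hydrogen sit on C8, two methyl groups sit on C5, and a doubly bonded oxygen sits on C1, while O7 links C1 to C8. The step drawn here, read from left to right, is a [2+2] cycloreversion of a beta-lactone to a ketene and a carbonyl compound. The reactant is a lactone whose ring holds four atoms, three carbons and one oxygen. C8 is drawn as a stereocentre in the reactant. Two molecules stand on the product side. One is propanal, `CC[CH:8]=[O:7]`, an aldehyde with C8 as its carbonyl carbon and O7 as its oxygen, and C8 is no stereocentre there. The other is dimethylketene, `C[C:5](C)=[C:1]=O`, with C1 as the central carbon of its cumulated chain and C5 at one end of that chain. C5-C8 breaks and O7-C1 breaks. C8-O7 rises to a double bond, and C5-C1 rises to a double bond. A reaction energy is the difference between the separate, relaxed molecules of the two sides; one set of geometries, optimised at B3LYP-D3(BJ)/def2-SVP, serves both levels; the energies are electronic, in the gas phase. At B3LYP/def2-SVP this step's reaction energy is 28.1 kcal/mol; at B3LYP-D3(BJ)/def2-SVP it is 34.0 kcal/mol: a shift of +5.9 kcal/mol. Over 167 counted steps of this class, shifts run from +3.8 kcal/mol to +6.6 kcal/mol in eight cases of ten, with a median of +5.4 kcal/mol; this step is among those counted and lies inside that span. Given a further step of the class, the estimate of the reaction energy at B3LYP-D3(BJ)/def2-SVP is the value at B3LYP/def2-SVP plus 5.4 kcal/mol, usually to within 1.6 kcal/mol (how far that span reaches from its median); that margin is on the change of level alone. On this step: 28.1 kcal/mol plus 5.4 kcal/mol gives 33.5 kcal/mol; at B3LYP-D3(BJ)/def2-SVP the calculation gives 34.0 kcal/mol, 0.5 kcal/mol away, inside the margin.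

How often such an estimate holds was counted on some computed cases of the class; for further cases it may hold less often.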